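Read from its structures, the step is `[CH:2]#[N+:6][S-:3].C[C:7]1=[CH:9]CCC1=O>>C[C@@:7]12C(=O)CC[C@@H:9]1[S:3][N:6]=[CH:2]2`.

As drawn, from left to right, this step is a 1,3-dipolar cycloaddition of a nitrile sulfide to an alkene.

What sits on the reacting atoms of the nitrile sulfide? In `[CH:2]#[N+:6][S-:3]` the atoms run in a chain of three: C2, N6, S3. C2-N6 is drawn as a triple bond. C2 bears one hydrogen and nothing else beyond N6. N6 carries a formal positive charge. S3, at the other end, carries a formal negative charge and has no further substituent.

What sits on the reacting atoms of the alkene? The partner `C[C:7]1=[CH:9]CCC1=O` is a cyclopentenone, a five-membered ring with a ketone group, and its ring double bond joins C7 and C9. C7 bears a methyl group, has no hydrogen and is bonded directly to the carbonyl carbon. C9 bears one hydrogen and is bonded to a ring methylene group.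

Which atoms are joined? Two bonds form. C2-C7 forms between the carbon end of the nitrile sulfide and the methyl-bearing alkene carbon. S3-C9 forms between the sulfur end and the hydrogen-bearing alkene carbon. In the same step, C7-C9 drops to a single bond. C2-N6, a triple bond on the left, is a double bond on the right. No bond breaks, and the carbonyl group is drawn unchanged.

What is new in the product? The structure `C[C@:7]12[CH:2]=[N:6][S:3][C@H:9]1CCC2=O` holds a second five-membered ring, made of C2, N6, S3, C9 and C7 and fused to the cyclopentanone ring at C7 and C9. The formal charges are gone. C7 now has four carbon neighbours, and C9 bears sulfur.

Counted from the separated molecules; in this class two molecules meet at the saddle point; all at B3LYP-D3(BJ)/def2-SVP in the gas phase, the geometries and harmonic frequencies too.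

Zero-point energy is what a molecule's vibrations keep at absolute zero; a barrier takes in its change from starting point to saddle point.

3.4 kcal/mol in electronic energy, 4.8 kcal/mol with zero-point energy: a correction of +1.4 kcal/mol.

491 reactions counted for the class: a median correction of +1.0 kcal/mol, four in five between +0.7 kcal/mol and +1.3 kcal/mol.

Adding 1.0 kcal/mol to the electronic barrier of each of these reactions gave the one with zero-point energy to within 0.3 kcal/mol in at least four cases in five: the margin to keep.

This reaction's own sum, 4.4 kcal/mol, misses the computed 4.8 kcal/mol by 0.4 kcal/mol: outside the margin.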